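Take the reaction as drawn, `CC(=O)[N-:8]/[N+:5](C)=[N:7]/C1CC1.C[CH:6]=[CH2:3]>>CC(=O)[N:8]1[N:5](C)[N:7](C2CC2)[CH2:3][C@@H:6]1C`, and look at what sits on the reacting atoms. N8 carries the acetyl group and the formal negative charge. N5 stands in the middle of the three nitrogens, with a methyl group and the formal positive charge. N7 carries the cyclopropyl group. On the alkene, C6 bears a methyl group and C3 is the methylene end.

What has to happen? N7-C3 forms and N8-C6 forms, so a ring of five atoms closes in the product. N7-N5 drops to a single bond, and so does C3-C6. The product has the methyl group of the alkene on C6, next to N8, and C3 is now a ring methylene bonded to N7. The step drawn here, read from left to right, is a 1,3-dipolar cycloaddition of an azimine to an alkene.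

The saddle point of this step has the endo shape. It and the minima on both sides were optimised at B3LYP-D3(BJ)/def2-SVP in gas phase, and every other level here is a single point on those geometries. So two questions are open. How high is the barrier, and how far does the number differ from one level to the next? One convention for all that comes: the level is B3LYP-D3(BJ)/def2-SVP in the gas phase and the energies are given in electronic energy, unless something else is named; a barrier is counted from the separated molecules.

Take the shifts before the barriers. What does a change of basis set alone do? Going from B3LYP-D3(BJ)/def2-SVP to B3LYP-D3(BJ)/6-31G(d)//B3LYP-D3(BJ)/def2-SVP, in electronic energy in the gas phase, moves the barrier, counted from the separated molecules, by 0.2 kcal/mol, which counts as about the same. And the other basis set? Going from B3LYP-D3(BJ)/def2-SVP to B3LYP-D3(BJ)/def2-TZVP//B3LYP-D3(BJ)/def2-SVP, in electronic energy in the gas phase, raises the barrier, counted from the separated molecules, by 5.6 kcal/mol. Now let the functional change as well, and keep the basis set of that last level. Going from B3LYP-D3(BJ)/def2-SVP to PBE0-D3(BJ)/def2-TZVP//B3LYP-D3(BJ)/def2-SVP, in electronic energy in the gas phase, raises the barrier, counted from the separated molecules, by 3.7 kcal/mol. What if the functional changes and the basis set of the geometry stays? Going from B3LYP-D3(BJ)/def2-SVP to ωB97X-D/def2-SVP//B3LYP-D3(BJ)/def2-SVP, in electronic energy in the gas phase, raises the barrier, counted from the separated molecules, by 2.2 kcal/mol.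

Now the barriers themselves, with the geometry's own level at the head of the list. In the calculation, keeping the structures of the saddle point and of the minima on both sides as B3LYP-D3(BJ)/def2-SVP gave them, the barrier in electronic energy above the separated molecules in the gas phase is 7.6 kcal/mol at B3LYP-D3(BJ)/def2-SVP, 7.4 kcal/mol at B3LYP-D3(BJ)/6-31G(d), 13.1 kcal/mol at B3LYP-D3(BJ)/def2-TZVP, 11.3 kcal/mol at PBE0-D3(BJ)/def2-TZVP and 9.7 kcal/mol at ωB97X-D/def2-SVP.

And the step as a whole? Take the same order of levels once more. The calculation opens with a reaction energy in electronic energy between the separate, relaxed molecules of the two sides at B3LYP-D3(BJ)/def2-SVP in the gas phase that comes to -49.3 kcal/mol. Next comes a reaction energy in electronic energy between the separate, relaxed molecules of the two sides at B3LYP-D3(BJ)/6-31G(d)//B3LYP-D3(BJ)/def2-SVP in the gas phase that comes to -48.4 kcal/mol. Then stands a reaction energy in electronic energy between the separate, relaxed molecules of the two sides at B3LYP-D3(BJ)/def2-TZVP//B3LYP-D3(BJ)/def2-SVP in the gas phase that comes to -39.8 kcal/mol. After that comes a reaction energy in electronic energy between the separate, relaxed molecules of the two sides at PBE0-D3(BJ)/def2-TZVP//B3LYP-D3(BJ)/def2-SVP in the gas phase that comes to -49.4 kcal/mol. The list closes with a reaction energy in electronic energy between the separate, relaxed molecules of the two sides at ωB97X-D/def2-SVP//B3LYP-D3(BJ)/def2-SVP in the gas phase that comes to -59.2 kcal/mol.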